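The bonds to be made and broken can be read from the labelled drawing of the step: `C[N-:1][N+:3]#[C:8]C(F)(F)F.COC(OC)[C:2]#[C:6]C>>COC(OC)[c:2]1[c:8](C(F)(F)F)[n:3][n:1](C)[c:6]1C`. The step drawn here, read from left to right, is a 1,3-dipolar cycloaddition of a nitrile imine to an alkyne. Two bonds form, C8-C2 and N1-C6, and none breaks. Two molecules stand on the left. One is the nitrile imine `C[N-:1][N+:3]#[C:8]C(F)(F)F`, with the chain N1, N3, C8. N1 carries a methyl group and the formal negative charge, and a single bond joins it to N3. N3 carries the formal positive charge and is joined by a triple bond to C8, which carries the trifluoromethyl group. The other is the alkyne `COC(OC)[C:2]#[C:6]C`, whose triple bond C2-C6 links the two carbons that take up the new bonds. C2 carries a dimethoxymethyl group, a carbon with two methoxy groups and one hydrogen, and C6 carries a methyl group. One molecule stands on the right, the pyrazole `COC(OC)[c:2]1[c:8](C(F)(F)F)[n:3][n:1](C)[c:6]1C`, a five-membered ring whose atoms run C2, C8, N3, N1, C6. It is neutral, with formal charges on neither nitrogen. Written with alternating bonds, the ring has double bonds at C8-N3 and C2-C6, both of them triple bonds on the left. The new bonds pair the carbon bearing the trifluoromethyl group with the carbon bearing the dimethoxymethyl group, and the methyl-bearing N1 with the methyl-bearing C6. N3 carries no substituent in the ring. The geometries come from B3LYP-D3(BJ)/def2-SVP and stay the same at both levels; by reaction energy is meant the difference between the separate, relaxed molecules of the two sides; the comparison is of electronic energies in the gas phase. For this step the calculation gives a reaction energy of -111.2 kcal/mol at B3LYP/def2-SVP and of -120.4 kcal/mol at B3LYP-D3(BJ)/def2-SVP: the reaction energy shifts by -9.2 kcal/mol. Within the class, over 384 counted steps, the shift has a median of -7.7 kcal/mol, eight of ten from -9.7 kcal/mol to -5.3 kcal/mol; this step, one of those counted, lies inside that span. On a further step of the class, the estimate of the reaction energy at B3LYP-D3(BJ)/def2-SVP is the value at B3LYP/def2-SVP less 7.7 kcal/mol; the margin is 2.4 kcal/mol (how far the span above reaches from its median); the margin tells how well the one level can stand in for the other in this class, not how accurate either is. Worked on this step, -111.2 kcal/mol less 7.7 kcal/mol makes -118.9 kcal/mol, against -120.4 kcal/mol at B3LYP-D3(BJ)/def2-SVP; the difference, 1.5 kcal/mol, is inside the margin.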